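`C/[CH:7]=[N+:6](/C)[O-:8].CCN(C)[C:3]#[N:9]`

The drawing puts one methyl group and one hydrogen on C7, the carbon end of the nitrone `C/[CH:7]=[N+:6](/C)[O-:8]`, and another methyl group on N6, the nitrogen that stands between C7 and O8. In the nitrile `CCN(C)[C:3]#[N:9]`, the cyano carbon C3 is attached directly to an amino nitrogen bearing one methyl group and one ethyl group, whereas the cyano nitrogen N9 carries no substituent. The whole step is drawn as `C/[CH:7]=[N+:6](/C)[O-:8].CCN(C)[C:3]#[N:9]>>CCN(C)[C:3]1=[N:9][C@@H:7](C)[N:6](C)[O:8]1`. The step drawn here, read from left to right, is a 1,3-dipolar cycloaddition of a nitrone to a nitrile. The nitrone has a formal positive charge on N6 and a formal negative charge on O8, and a double bond joins C7 to N6. The nitrile is neutral as drawn, with a triple bond between C3 and N9. Two bonds form in this step. The new bond C7-N9 joins the carbon end of the nitrone to the cyano nitrogen, and the new bond O8-C3 joins the nitrone oxygen to the cyano carbon. C7-N6 drops to a single bond, and N9-C3 is drawn as a double bond in the product. The product contains a five-membered ring made up of C3, N9, C7, N6 and O8, and it carries no formal charges. Within that ring, C3 bears the amino group and O8, while C7 bears its methyl group and hydrogen and is drawn as a stereocentre of one defined configuration. Gas phase, electronic energies, barriers from the separated molecules; the geometries come from B3LYP-D3(BJ)/def2-SVP. 6.0 kcal/mol at B3LYP-D3(BJ)/def2-SVP, 10.3 kcal/mol at ωB97M-V/def2-TZVP: this step's barrier moves by +4.3 kcal/mol between the two. In its class, 49 steps computed alike, the same change comes to +3.2 kcal/mol in the median and to between +1.3 kcal/mol and +4.0 kcal/mol in eight of ten: this step lies over the upper end of that span. Add the class's median to a barrier at B3LYP-D3(BJ)/def2-SVP: in eight of ten or more of these steps the sum lay within 1.9 kcal/mol of the barrier at ωB97M-V/def2-TZVP; on a next step of the class allow for as much. This step's own sum, 9.2 kcal/mol, misses its barrier at ωB97M-V/def2-TZVP by 1.1 kcal/mol: within the allowance; that allowance is the span's longer side: a step can lie beyond the nearer end of the span and within the allowance; taken as it is, the barrier at B3LYP-D3(BJ)/def2-SVP misses that at ωB97M-V/def2-TZVP by 4.3 kcal/mol; this step is itself among the 49 steps counted.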